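`[N-:8]=[N+:3]=[O:1].CC[C:2]1=[CH:7]CCCC1>>CC[C@:2]12CCCC[C@H:7]1[N:8]=[N:3][O:1]2`

`[N-:8]=[N+:3]=[O:1].CC(=O)OC[C:2]1=[CH:7]CCCC1>>CC(=O)OC[C@@:2]12CCCC[C@@H:7]1[N:8]=[N:3][O:1]2`

Each of the two reactions drawn here, read from left to right, is a 1,3-dipolar cycloaddition of nitrous oxide to an alkene.

The two reactions differ at one position: the group on C2 of the alkene is ethyl in the ethyl member and acetoxymethyl in the acetoxymethyl member. In the ethyl member, a methylene carbon links C2 to a terminal methyl group; in the acetoxymethyl member, a methylene carbon links C2 to the singly bonded oxygen of an acetate ester. Each alkene is a ring of six carbon atoms with one double bond, C2-C7, and C7 carries one hydrogen. The partner in both members is nitrous oxide, a three-atom chain N8-N3-O1, drawn with a negative formal charge on N8 and a positive one on N3. In both members, O1-C2 and N8-C7 form, while C2-C7 and O1-N3 each drop to a single bond; no bond breaks as drawn. The changed group stands directly on C2, one of the two carbon atoms that take up a new bond. Each product has a new ring of five atoms, O1, C2, C7, N8 and N3, with a double bond between N8 and N3. This ring shares C2-C7 with the ring of six carbon atoms, and C2 carries O1 beside the ethyl or acetoxymethyl group.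

The numbers compared are electronic energies at B3LYP-D3(BJ)/def2-SVP; a gap is called only where it is larger than 1.0 kcal/mol; a barrier means, for both members, the height above the separated molecules; no structure is optimised anew in the solvent model: the geometries are the gas-phase ones. For the ethyl member the barrier in the gas phase is 23.2 kcal/mol, for the acetoxymethyl member it is 23.3 kcal/mol; with 0.1 kcal/mol between the two, the barriers are too close to call. In a conductor-like polarizable continuum model of acetonitrile one finds a barrier of 22.8 kcal/mol for the ethyl member and of 23.9 kcal/mol for the acetoxymethyl member; the ethyl member's is the lower by 1.1 kcal/mol. Set against the gas phase, the conductor-like model of acetonitrile moves the ethyl member's barrier by -0.4 kcal/mol and the acetoxymethyl member's by +0.6 kcal/mol: the gap (the acetoxymethyl member's barrier less the ethyl member's) goes from +0.1 kcal/mol to +1.1 kcal/mol and so moves by 1.0 kcal/mol. Over 268 counted pairs, made of 236 reactions of this class, 0.4 kcal/mol is the median size of a barrier's move and 0.5 kcal/mol that of a gap's; eight of ten gaps move by 1.0 kcal/mol or less; 143 of the pairs have a gap that is called in the gas phase: in the conductor-like model of acetonitrile the order is kept in 127 of these, turned round in none and too close to call in 16; the class's count takes in this pair too. If a further pair of this class is in question, the gap in the conductor-like model of acetonitrile is estimated as the gap in the gas phase, plus or minus 1.0 kcal/mol in eight cases of ten; a barrier by itself moves by 0.4 kcal/mol in the median, no further than a gap (0.5 kcal/mol); these numbers are on the change of medium alone, not on how true the continuum model is. This pair's gap moves by 1.0 kcal/mol, within the allowance of 1.0 kcal/mol; the order of the two is too close to call in the gas phase and called in the conductor-like model of acetonitrile, with the ethyl member the lower.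

How often such an estimate holds was counted on some computed cases of the class; for further cases it may hold less often.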